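Groups at the reacting atoms, straight off the drawing: `N#Cc1ccc(-[n:4]2[n:9][c:6](-c3ccccc3)[o:3][c:1]2=O)cc1>>N#Cc1ccc([N-:4][N+:9]#[C:6]c2ccccc2)cc1.O=[C:1]=[O:3]`. N4 carries a phenyl ring with a cyano group para to the ring nitrogen, and that aryl group is still on N4 on the right-hand side. C6 carries a plain phenyl ring with nothing else on it, and it keeps that ring on the right as well. C1 carries an exocyclic oxygen as a carbonyl. N9 and O3 carry no group at all, just their ring neighbours, and no hydrogen sits on any of the reacting atoms.

The step drawn here, read from left to right, is a loss of carbon dioxide from a 1,3,4-oxadiazol-2(3H)-one to a nitrile imine.

The reactant is three rings in a row: a five-membered ring in the middle and a six-membered carbon ring on each side of it. Walking round the middle ring gives N4, N9, C6, O3, C1 and back to N4. Two bonds of that ring break, C6-O3 and N4-C1, and none forms. These two bonds share no atom, so cutting both splits the ring into two pieces: one holds N4, N9 and C6, the other holds C1 and O3.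

The small piece is easy to read. C1 keeps O3 and keeps its exocyclic oxygen, so this piece is carbon dioxide. C1-O3 is a single ring bond on the left, and it rises to a double bond on the right.

The large piece keeps both aryl groups, one at each end of a chain of three atoms. C6 is now bonded to its phenyl ring and to N9, and C6-N9 is drawn as a triple bond. N9 is bonded to C6 and N4 and is drawn with a positive formal charge. N4 is bonded to N9 and to its aryl group and is drawn with a negative formal charge, so this product is neutral overall, with its charges on adjacent nitrogens. The cyano group on the aryl ring takes part in none of these bond changes.

A bond's progress is the share made of its change in Wiberg bond order from end to end of the path; the energies, electronic, in the gas phase, at B3LYP-D3(BJ)/def2-SVP, count from the minimum at the reactant end of the path. 52.5 kcal/mol is the barrier, +34.9 kcal/mol the reaction energy. At the saddle point C6-O3 measures 2.27 Å (bond order 0.16) and N4-C1 measures 1.79 Å (bond order 0.50). At the saddle point the two breaking bonds have come 70% of their way on the mean; its class, 44 steps computed alike, has a median of 70%, with eight of ten from 68% to 70%: this step lies at the upper edge of that span, within a point of its end. Up to a reaction energy of +37.1 kcal/mol, their median, these steps make up the less uphill half, with saddle points at a median of 70%; the other half at 70%: within a point of each other: in this class the two halves do not part; this step is of the less uphill half. Three classes computed alike, in the order of their median reaction energies, each with that median and with the median of how far the bonds have come at its saddle points: 168 steps of the kind a 1,3-dipolar cycloaddition of a nitrile ylide to an alkene: -61.8 kcal/mol, 23%; 68 steps of the kind a [2+2] cycloaddition of two ketenes to a cyclobutane-1,3-dione: -27.8 kcal/mol, 39%; this step's own class, 44 steps: +37.1 kcal/mol, 70%. In 98 of every 100 steps of this step's class the bond that stands in C6-O3's place is further along at the saddle point than the one in N4-C1's, in 0 the other way round; in 2 the two are level or no call can be made; in this step C6-O3 is the further along. Within 2 points of the median of this step's class: there lie eight of ten or more of its steps, and so much a next step of the class has to allow for. At the more reliable ωB97M-V/def2-TZVP the median reaction energy for the 1,3-dipolar cycloaddition of a nitrile ylide to an alkene would be about -70 kcal/mol in place of -61.8 kcal/mol.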